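In `CO[C:7](=[CH2:4])[N-:8][N+:9]#[C:1]COC(C)=O>>CO[C:7]1=[N:8][N:9]=[C:1](COC(C)=O)[CH2:4]1` exactly one bond has to be made, C1-C4, and no bond is drawn as broken outright. The new bond joins the methylene end C4 to C1, the carbon at the other end of the chain, which carries the side chain with the ester group. The remaining changes lie in bonds that stay in place but are drawn differently. C7-C4 drops to a single bond. N8-C7 rises to a double bond. C1-N9 is drawn triple in the reactant and double in the product. The reactant has a formal negative charge on N8 and a formal positive charge on N9, and the product as drawn has neither. The product holds a five-membered ring, with the methoxy group and the ester side chain as its substituents. The step drawn here, read from left to right, is a 1,5-electrocyclisation of an N-vinyl nitrile imine.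

What does it cost to reach the saddle point of this step, and which number is meant by that cost? Where does the path end, measured from the reactant? One and the same saddle point can be quoted as several numbers, all of them correct, each tied to the way it was obtained. For the discussion below, energies are given in electronic energy at ωB97M-V/def2-TZVP//B3LYP-D3(BJ)/def2-SVP in the gas phase and a barrier is counted from the reactant at its lowest located minimum, unless something else is named. The step carries a 12.2 kcal/mol barrier in electronic energy above the reactant at its lowest located minimum at ωB97M-V/def2-TZVP//B3LYP-D3(BJ)/def2-SVP in the gas phase.

That number belongs to one choice of method. The geometries can stay untouched while the energy is taken again by other methods. Side by side, one set of structures, the saddle point and the minima on both sides as optimised at B3LYP-D3(BJ)/def2-SVP, gives a barrier in electronic energy above the reactant at its lowest located minimum in the gas phase of 13.5 kcal/mol at B3LYP-D3(BJ)/def2-SVP, 13.7 kcal/mol at PBE0-D3(BJ)/def2-SVP, 13.8 kcal/mol at PBE0-D3(BJ)/def2-TZVP and 12.2 kcal/mol at ωB97M-V/def2-TZVP. The level of the geometries themselves serves as the reference for the next two comparisons. Taken one at a time, going from B3LYP-D3(BJ)/def2-SVP to PBE0-D3(BJ)/def2-SVP//B3LYP-D3(BJ)/def2-SVP, in electronic energy in the gas phase, moves the barrier, counted from the reactant at its lowest located minimum, by 0.2 kcal/mol: the two values count as about the same. Likewise, going from B3LYP-D3(BJ)/def2-SVP to PBE0-D3(BJ)/def2-TZVP//B3LYP-D3(BJ)/def2-SVP, in electronic energy in the gas phase, moves the barrier, counted from the reactant at its lowest located minimum, by 0.3 kcal/mol: the two values count as about the same.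

There remains the far side of the saddle point, where the path reaches the five-membered ring. The step has a reaction energy that comes to -45.9 kcal/mol in electronic energy between the minima at the two ends of the path at B3LYP-D3(BJ)/def2-SVP in the gas phase. It has a reaction energy that comes to -57.2 kcal/mol in electronic energy between the minima at the two ends of the path at ωB97M-V/def2-TZVP//B3LYP-D3(BJ)/def2-SVP in the gas phase.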